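How does this molecule come apart into two, and how far does its barrier depend on the calculation behind it?

Let us read the drawing first, with the groups on its reacting atoms: `[H]/[N:4]=[CH:5]/[CH2:7][CH:1](C)[NH:6]C>>C/[N:6]=[CH:1]/C.[NH2:4][CH:5]=[CH2:7]`. A hydrogen-nitrogen bond forms, a carbon-carbon bond breaks, a hydrogen-nitrogen bond breaks, a carbon-carbon single bond becomes a double bond, a carbon-nitrogen single bond becomes a double bond and a carbon-nitrogen double bond becomes a single bond: this step and the other members of its class, steps that start from one molecule, taken from a public data set and computed anew, share this pattern of bonds. The sorting looks at the changing bonds and at which of them share an atom, at nothing beyond in the molecule; the members hold up to 10 non-hydrogen atoms.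

The reactant is an open chain with a nitrogen near each end. N4 carries one hydrogen and is joined by a double bond to C5, which also carries one hydrogen. C7 is a methylene group between C5 and C1. C1 bears a methyl group and one hydrogen, and N6, bonded to C1, bears a methyl group and H6. At the saddle point the reacting atoms form a ring of six atoms: N4, C5, C7, C1, N6 and H6.

Now the changes. N6-H6 breaks and N4-H6 forms. C1-C7 breaks, and there the chain parts into two molecules. One product is `C/[CH:1]=[N:6]/C`: C1-N6 rises to a double bond, and N6 now bears no hydrogen. The other product is `[CH2:7]=[CH:5][NH2:4]`: C5-C7 rises to a double bond, N4-C5 drops to a single bond, and N4 now bears two hydrogens, the former H6 among them.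

Geometries from B3LYP-D3(BJ)/def2-SVP; on them electronic energies in the gas phase, barriers from the minimum at the reactant end of the path. This step's barrier reads 37.2 kcal/mol at M06-2X/def2-TZVP and 39.4 kcal/mol at ωB97M-V/def2-TZVP, a move by +2.2 kcal/mol. That move has a median of +1.7 kcal/mol in its class (46 steps computed alike) and runs from +1.1 kcal/mol to +2.3 kcal/mol in eight of ten: this step lies inside that span. For a next step of this class computed alike, add the class's median to its barrier at M06-2X/def2-TZVP and allow 0.6 kcal/mol either way for the barrier at ωB97M-V/def2-TZVP: of the steps counted, eight of ten or more bear that out. This step itself: 37.2 kcal/mol at M06-2X/def2-TZVP against 39.4 kcal/mol at ωB97M-V/def2-TZVP, 2.2 kcal/mol apart; with the median added 38.9 kcal/mol, 0.5 kcal/mol apart: within the allowance. This step is itself among the 46 steps counted.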